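`O=[C:2]=[CH2:7].COC=[C:8]=[O:1]`

C7 in `O=[C:2]=[CH2:7]` is a methylene end with two hydrogens and no other group, and its neighbour C2 holds a doubly bound oxygen. C8 in `COC=[C:8]=[O:1]` holds O1 by a double bond, and on its other side stands a carbon with one hydrogen and a methoxy group. The methoxy group therefore sits one atom away from C8, and it is the one difference between the two molecules. Each central carbon, C2 and C8, carries two double bonds.

What do these two molecules make? The product is `CO/C=[C:8]1\[CH2:7][C:2](=O)[O:1]1`. Its four-membered ring holds three carbons and one oxygen. Read round by the labels, C8 is joined to C7, C7 to C2, C2 to O1, and O1 to C8.

Which bonds are new? Two bonds form. C7-C8 forms between the methylene end of one molecule and the central carbon of the other. C2-O1 forms between the remaining central carbon and the remaining ketene oxygen.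

What becomes of the double bonds at these atoms? C7-C2 drops to a single bond, and C8-O1 drops to a single bond. C2 keeps its own oxygen as a carbonyl group inside the lactone, and C8 keeps a double bond to the carbon with the methoxy group, which stands outside the ring.

Does anything leave? Nothing does: no bond breaks outright, and the two molecules become one.

Each number in a solvent rests on single points at the gas-phase geometries, in electronic energy at B3LYP-D3(BJ)/def2-SVP, and is set against the gas phase; the barrier is counted from the complex of the two partners; up to 0.5 kcal/mol counts as about the same. For this step the calculation finds a barrier of 17.4 kcal/mol in the gas phase.

In acetonitrile the conductor-like model lowers the barrier by 6.8 kcal/mol and SMD lowers it by 6.7 kcal/mol. In toluene the conductor-like model lowers the barrier by 3.6 kcal/mol and SMD lowers it by 3.2 kcal/mol. Acetonitrile leaves the barrier 3.2 kcal/mol below where toluene leaves it, both in the conductor-like model.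

By charge is meant the IAO charge. The labelled atoms are the methylene carbon C7 and the central carbon C2 of `[CH2:7]=[C:2]=O` and the central carbon C8 and the oxygen O1 of `COC=[C:8]=[O:1]`: C7-C8 and C2-O1 form, and C7-C2 and C8-O1 each drop to a single bond. Signs aside, the labelled atoms bear about as much charge at the transition state as at the reactant end of the path. Of every 100 steps computed alike whose labelled atoms bear about as much charge, signs aside, at the transition state, acetonitrile in the conductor-like model lowers the barrier in 48, leaves it about the same in 35 and raises it in 17: this step is one of the 48 with the lower barrier; in SMD acetonitrile lowers this step's barrier.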